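In `[NH:2]=[NH+:4][NH-:8].COC(=O)[CH:6]=[CH2:5]>>COC(=O)[C@@H:6]1[NH:8][NH:4][NH:2][CH2:5]1` two bonds have to be made, N2-C5 and N8-C6, and no bond has to be broken; N2-N4 drops to a single bond, and C5-C6 drops to a single bond. The step drawn here, read from left to right, is a 1,3-dipolar cycloaddition of an azimine to an alkene. The azimine is an open chain of three nitrogens, N2, N4 and N8, each with one hydrogen. N2 is double-bonded to N4, N4 bears the positive charge, and N8 bears the negative charge. The alkene is methyl acrylate: C5 is its methylene end, and C6 carries one hydrogen and the methoxycarbonyl group. The product is a saturated five-membered ring with no formal charge, holding the three nitrogens in a row. C6 is a stereocentre in it, drawn as one enantiomer. No structure was relaxed in a solvent model: each such model acts on the gas-phase geometries as they are; the level is B3LYP-D3(BJ)/def2-SVP throughout, and the kind of energy is electronic; the zero of every barrier is the separated molecules. For this step a barrier of 5.4 kcal/mol in the gas phase stands beside one of 7.4 kcal/mol in a conductor-like polarizable continuum model of toluene; that makes a shift of +2.0 kcal/mol. With 203 steps of this class counted, the shifts centre on a median of +2.3 kcal/mol, with eight of ten inside +1.0 kcal/mol to +3.5 kcal/mol; this step is one of the counted; it lies within that span. Where a further step of this class comes in, the estimate of the barrier in the conductor-like model of toluene is the value in the gas phase plus 2.3 kcal/mol, plus or minus 1.3 kcal/mol, the span's greatest distance from the median; the margin tells how well the one medium's barrier can stand in for the other's, nothing on the continuum model's accuracy; more than half of the median shift is margin here (1.3 kcal/mol of 2.3 kcal/mol): the direction carries to a further step, the size much less so. This step's barrier by the rule is 5.4 kcal/mol plus 2.3 kcal/mol, which is 7.7 kcal/mol; the barrier computed in the conductor-like model of toluene is 7.4 kcal/mol; the gap, 0.3 kcal/mol, lies inside the margin; with nothing added the gap would be 2.0 kcal/mol. The path computed for this step runs through the exo saddle point.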